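The bromo member: `C[C:11]1=[C:2](Br)[C@@H:7]2[C:10](=O)[O:5][C@H:6]1[C:1](C(F)(F)F)=[CH:3]2>>O=[C:10]=[O:5].C[c:11]1[cH:6][c:1](C(F)(F)F)[cH:3][cH:7][c:2]1Br`

The trifluoromethyl member: `C[C:11]1=[C:2](C(F)(F)F)[C@H:7]2[C:10](=O)[O:5][C@@H:6]1[C:1](C(F)(F)F)=[CH:3]2>>O=[C:10]=[O:5].C[c:11]1[cH:6][c:1](C(F)(F)F)[cH:3][cH:7][c:2]1C(F)(F)F`

Each of the two reactions drawn here, read from left to right, is a retro-Diels-Alder loss of carbon dioxide from the bicyclic adduct of a 2-pyrone and an alkyne.

The one group that changes between the two drawings stands on C2: a bromine atom in the bromo member, a trifluoromethyl group in the trifluoromethyl member. In each member the molecule is a cage of two bridgehead carbons, C6 and C7, joined by three two-atom bridges, and any two of the bridges close a ring of six atoms. One bridge is the lactone link C10-O5: C10 carries the carbonyl oxygen and is bonded to C7, and O5 is bonded to C6. The second bridge is the double bond C3-C1, with a hydrogen on C3 and a trifluoromethyl group on C1 in both members. The third is the double bond C2-C11, with a methyl group on C11 and the varied group on C2.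

In both members two bonds break, C7-C10 and C6-O5. O5-C10 rises to a double bond, and C7-C3, C7-C2, C1-C6 and C6-C11 gain double-bond character. C2 is an end of neither breaking bond; it stands next to C7, which is an end of C7-C10.

The products are carbon dioxide, made of C10, O5 and the carbonyl oxygen, and a benzene ring of C1, C3, C7, C2, C11 and C6. The bromo member gives a ring with a methyl group, a bromine atom and a trifluoromethyl group; the trifluoromethyl member gives a ring with a methyl group and two trifluoromethyl groups.

Either member's barrier starts from the reactant at its lowest located minimum; the kind of energy and the medium stay the same throughout: electronic energy, in the gas phase; the geometries come from B3LYP-D3(BJ)/def2-SVP for both levels; at 1.0 kcal/mol or less a gap counts as too close to call.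

At B3LYP/def2-SVP the calculation gives 16.9 kcal/mol for the bromo member and 18.3 kcal/mol for the trifluoromethyl member, a gap of 1.4 kcal/mol with the bromo member as the lower.

For the bromo member the barrier at B3LYP-D3(BJ)/def2-SVP is 16.6 kcal/mol, for the trifluoromethyl member it is 18.1 kcal/mol: the two lie 1.5 kcal/mol apart, and the bromo member has the lower barrier.

Set against B3LYP/def2-SVP, B3LYP-D3(BJ)/def2-SVP moves the bromo member's barrier by -0.3 kcal/mol and the trifluoromethyl member's by -0.2 kcal/mol; taken as the trifluoromethyl member's barrier less the bromo member's, the gap is +1.4 kcal/mol at B3LYP/def2-SVP and +1.5 kcal/mol at B3LYP-D3(BJ)/def2-SVP, a move of 0.1 kcal/mol.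

For the 329 pairs counted in this class, which 247 reactions make up, by size, the median move is 0.3 kcal/mol for a barrier and 0.1 kcal/mol for a gap, and eight gaps of ten move by 0.3 kcal/mol or less; of the 126 pairs whose gap is called at B3LYP/def2-SVP, the order at B3LYP-D3(BJ)/def2-SVP is the same in 116, the reverse in none and too close to call in 10; this pair is one of those counted.

With a further pair of the class in view, the gap at B3LYP-D3(BJ)/def2-SVP is estimated as the gap at B3LYP/def2-SVP, plus or minus 0.3 kcal/mol in eight cases of ten; a barrier by itself moves by 0.3 kcal/mol in the median, at least twice as far as a gap (0.1 kcal/mol); these numbers are on the change of level alone, not on how true either level is.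

With 0.1 kcal/mol, the move of this pair's gap lies within the allowance of 0.3 kcal/mol; and the order stands: the lower barrier is the bromo member's at B3LYP/def2-SVP and at B3LYP-D3(BJ)/def2-SVP.

How often such an estimate holds was counted on some computed cases of the class; for further cases it may hold less often.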